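`C[C@:11]12[N:1]=[N:6][C@H:10]([N:3]=[N:9]1)[C:5](C)=[C:4]2CO`

Two bonds have to break, C11-N9 and N3-C10, in the reaction drawn as `C[C@:11]12[N:1]=[N:6][C@H:10]([N:3]=[N:9]1)[C:5](C)=[C:4]2CO>>C[c:11]1[n:1][n:6][cH:10][c:5](C)[c:4]1CO.[N:3]#[N:9]`. As drawn, from left to right, this step is a retro-Diels-Alder loss of dinitrogen from the bicyclic adduct of an azine and an alkyne. The reactant `C[C:5]1=[C:4](CO)[C@:11]2(C)[N:9]=[N:3][C@H:10]1[N:6]=[N:1]2` has C11 and C10 as its bridgeheads, and three bridges of two atoms each link them: N1 and N6 joined by a double bond, N9 and N3 joined by a double bond, and C4 and C5 joined by a double bond. C11 bears a methyl group and C10 a hydrogen atom. On the carbon bridge, C4 bears a hydroxymethyl group and C5 a methyl group. The products are dinitrogen `[N:3]#[N:9]` and the pyridazine `C[c:5]1[cH:10][n:6][n:1][c:11](C)[c:4]1CO`, whose ring runs through C11, N1, N6, C10, C5 and C4. N3 and N9 leave as a molecule of their own, and N9-N3 rises to a triple bond. No pair of atoms unbonded in the reactant is bonded in the products: every ring bond of the pyridazine links two atoms already bonded in the reactant. C11 and C10 each hold four neighbours in the reactant and three in the pyridazine. By reaction energy is meant the difference between the separate, relaxed molecules of the two sides; the comparison is of electronic energies in the gas phase; only the level of the energy changes: the geometries are those of B3LYP-D3(BJ)/def2-SVP. The reaction energy of this step is -57.3 kcal/mol at B3LYP-D3(BJ)/def2-SVP, -61.6 kcal/mol at B3LYP-D3(BJ)/def2-TZVP; the shift is -4.3 kcal/mol. Over 44 counted steps of this class, the median shift is -4.2 kcal/mol and eight of ten fall between -4.5 kcal/mol and -4.0 kcal/mol; this step, one of those counted, lies inside that span. As to a further step of the class, the class's rule gives its reaction energy at B3LYP-D3(BJ)/def2-TZVP as the one at B3LYP-D3(BJ)/def2-SVP less 4.2 kcal/mol, with a margin of 0.3 kcal/mol, that span's farthest reach from its median; such a margin covers the move from one level to the other and says nothing of the error left at the second. This step by the rule: -57.3 kcal/mol less 4.2 kcal/mol comes to -61.5 kcal/mol; at B3LYP-D3(BJ)/def2-TZVP the calculation gives -61.6 kcal/mol, a gap of 0.1 kcal/mol, inside the margin.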